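Let us start with what stands on and around the reacting atoms in `CC(C)C[CH2:5][N+:6]#[C-:1]>>CC(C)C[CH2:5][C:1]#[N:6]`. What do you see on the left? At one end of the molecule sits an isocyano group, with N6 in the middle and C1 at the tip, and N6 is the atom attached to the chain. That chain begins at C5, a methylene carbon with two hydrogens. Next to C5 stands a second methylene carbon, and beyond it comes a carbon that bears two methyl groups and one hydrogen. So the alkyl group has five carbons, and C5 is the one of them attached to the reacting unit. What charges does the drawing carry? N6 has a formal plus and C1 a formal minus, written across a triple bond.

Now look at the right. The same five-carbon chain is there, branch and all, but C5 is attached to C1, and N6 is the tip of a cyano group. The product is a nitrile with no formal charges, and the triple bond between those two atoms is drawn on both sides. Which bonds must change, then? Compare the neighbours of C5: on the left you find N6, on the right C1. So C5-C1 forms and C5-N6 breaks in the same step. You can count it through yourself: one bond forms and one bond breaks. Every atom of the reactant is present in the product, no second molecule takes part, and the hydrogens stay where they are. How high is the barrier for this step?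

Energies are electronic, at B3LYP-D3(BJ)/def2-SVP; the barrier is counted from the minimum at the reactant end of the path; each number in a solvent rests on single points at the gas-phase geometries and is set against the gas phase; 0.5 kcal/mol or less counts as about the same. For this step the calculation finds a barrier of 43.2 kcal/mol in the gas phase. The reactant end of the path is the isocyano compound `[C-:1]#[N+:6][CH2:5]CC(C)C`, and the product end is the nitrile `CC(C)C[CH2:5][C:1]#[N:6]`. Acetonitrile raises the barrier by 0.4 kcal/mol in the conductor-like model and leaves it unchanged to the tenth of a kcal/mol in SMD: both count as about the same as in the gas phase. Toluene raises the barrier by 0.2 kcal/mol in the conductor-like model and raises it by 0.1 kcal/mol in SMD: both count as about the same as in the gas phase. In the nitrile, C1 stands between C5 and N6. Acetonitrile and toluene leave the barrier about where the other does, 0.2 kcal/mol apart, both in the conductor-like model. The branching carbon stands two bonds from C5 on both sides of the arrow. The charges are IAO charges. The labelled atoms are C5, the methylene carbon of the chain, N6, the nitrogen of the isocyano group, and C1, its terminal carbon, and at them C5-C1 forms and C5-N6 breaks. The labelled atoms bear about as much charge, whatever its sign, at the transition state as at the reactant end of the path. Of every 100 steps computed alike whose labelled atoms bear about as much charge, signs aside, at the transition state, acetonitrile in the conductor-like model lowers the barrier in 51, leaves it about the same in 33 and raises it in 16: this step is one of the 33 with about the same barrier; in SMD acetonitrile leaves this step's barrier about the same.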